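`COC(=O)c1ccc([C@H:8]2[CH:7]=[CH:4][O:9]2)cc1`

A benzene ring sits on C8, and that ring carries a methyl ester group at the position opposite C8. C8 also holds O9, C7 and a hydrogen, while C7 and C4 carry a hydrogen each. The whole change as drawn is `COC(=O)c1ccc([C@H:8]2[CH:7]=[CH:4][O:9]2)cc1>>COC(=O)c1ccc(/[CH:8]=[CH:7]/[CH:4]=[O:9])cc1`. The reactant has a four-membered ring of three carbons and one oxygen, and the product is an open chain. Reading the two sides against each other, O9-C8 breaks. C7-C8 rises to a double bond. O9-C4 rises to a double bond as well, and C4-C7 drops to a single bond. As drawn, from left to right, this step is a four-electron ring opening of a 2H-oxete.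

What has to be known? How high is the saddle point, what separates the two sides in energy, and how far do these numbers differ from level to level? What follows is electronic energy at B3LYP-D3(BJ)/def2-SVP in the gas phase wherever nothing else is named, with each barrier counted from the reactant at its lowest located minimum. The saddle point and the minima on both sides were optimised at B3LYP-D3(BJ)/def2-SVP, and every other level is a single point on those structures.

Start at the geometry's own level. The calculation gives a 17.4 kcal/mol barrier in electronic energy above the reactant at its lowest located minimum at B3LYP-D3(BJ)/def2-SVP in the gas phase. Beside it stands a reaction energy in electronic energy between the separate, relaxed molecules of the two sides at B3LYP-D3(BJ)/def2-SVP in the gas phase that comes to -33.8 kcal/mol.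

What is the answer at the level that keeps the same basis set and carries another functional name? Its result is a 17.4 kcal/mol barrier in electronic energy above the reactant at its lowest located minimum at B3LYP/def2-SVP//B3LYP-D3(BJ)/def2-SVP in the gas phase. The step then shows a reaction energy in electronic energy between the separate, relaxed molecules of the two sides at B3LYP/def2-SVP//B3LYP-D3(BJ)/def2-SVP in the gas phase that comes to -34.1 kcal/mol. In electronic energy in the gas phase, the change from B3LYP-D3(BJ)/def2-SVP to B3LYP/def2-SVP//B3LYP-D3(BJ)/def2-SVP moves the barrier, counted from the reactant at its lowest located minimum, by 0.1 kcal/mol, which counts as about the same.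

And if the basis set alone is exchanged? This single point yields a 16.3 kcal/mol barrier in electronic energy above the reactant at its lowest located minimum at B3LYP-D3(BJ)/6-31G(d)//B3LYP-D3(BJ)/def2-SVP in the gas phase. For the two sides it has a reaction energy in electronic energy between the separate, relaxed molecules of the two sides at B3LYP-D3(BJ)/6-31G(d)//B3LYP-D3(BJ)/def2-SVP in the gas phase that comes to -34.0 kcal/mol.

Three levels remain, each with a functional and a basis set apart from those of the geometry's level, and two of the three share a basis set. What do those two say? The first of them brings a 19.6 kcal/mol barrier in electronic energy above the reactant at its lowest located minimum at PBE0-D3(BJ)/def2-TZVP//B3LYP-D3(BJ)/def2-SVP in the gas phase. Its companion figure is a reaction energy in electronic energy between the separate, relaxed molecules of the two sides at PBE0-D3(BJ)/def2-TZVP//B3LYP-D3(BJ)/def2-SVP in the gas phase that comes to -29.5 kcal/mol. In electronic energy in the gas phase, the change from B3LYP-D3(BJ)/def2-SVP to PBE0-D3(BJ)/def2-TZVP//B3LYP-D3(BJ)/def2-SVP raises the barrier, counted from the reactant at its lowest located minimum, by 2.2 kcal/mol.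

The second of the pair brings a 24.1 kcal/mol barrier in electronic energy above the reactant at its lowest located minimum at M06-2X/def2-TZVP//B3LYP-D3(BJ)/def2-SVP in the gas phase. Alongside comes a reaction energy in electronic energy between the separate, relaxed molecules of the two sides at M06-2X/def2-TZVP//B3LYP-D3(BJ)/def2-SVP in the gas phase that comes to -28.7 kcal/mol. In electronic energy in the gas phase, the change from B3LYP-D3(BJ)/def2-SVP to M06-2X/def2-TZVP//B3LYP-D3(BJ)/def2-SVP raises the barrier, counted from the reactant at its lowest located minimum, by 6.8 kcal/mol.

What of the remaining level, with a basis set of its own? The same structures give a 20.8 kcal/mol barrier in electronic energy above the reactant at its lowest located minimum at ωB97X-D/6-311+G(d,p)//B3LYP-D3(BJ)/def2-SVP in the gas phase. With it goes a reaction energy in electronic energy between the separate, relaxed molecules of the two sides at ωB97X-D/6-311+G(d,p)//B3LYP-D3(BJ)/def2-SVP in the gas phase that comes to -30.2 kcal/mol. In electronic energy in the gas phase, the change from B3LYP-D3(BJ)/def2-SVP to ωB97X-D/6-311+G(d,p)//B3LYP-D3(BJ)/def2-SVP raises the barrier, counted from the reactant at its lowest located minimum, by 3.5 kcal/mol.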